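`CC[N+:7](=[CH2:1])[C-:9](C#N)[C:2](C(F)F)=[O:5]`

The reactant is an open chain of five heavy atoms, read from C1 through N7, C9 and C2 to O5. C1 is a methylene carbon, joined by a double bond to N7. N7 carries a formal positive charge and an ethyl group, and it is also bonded to C9. C9 carries the formal negative charge and a cyano group. Its other neighbour is C2, a carbonyl carbon that bears a difluoromethyl group and is joined by a double bond to the oxygen O5. The two ends of the chain, C1 and O5, share no bond in the reactant, and each end of the chain is the site of a drawn double bond. The step is drawn as `CC[N+:7](=[CH2:1])[C-:9](C#N)[C:2](C(F)F)=[O:5]>>CC[N:7]1[CH2:1][O:5][C:2](C(F)F)=[C:9]1C#N`. The product holds a five-membered ring and no formal charges. C1-O5 forms and closes that ring. In the drawing, N7-C1 drops to a single bond, C2-O5 drops to a single bond and C9-C2 rises to a double bond. The ethyl group stays on N7, the cyano group on C9 and the difluoromethyl group on C2.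

The step drawn here, read from left to right, is a ring closure of an acyl azomethine ylide to a 4-oxazoline. Throughout, charges are IAO charges and bond orders are Wiberg bond orders in the IAO basis. Here the level is B3LYP-D3(BJ)/def2-SVP in the gas phase, energies are told in electronic energy and a barrier is measured from the minimum at the reactant end of the path, save where something else is named. The bond to look at along the path is the new one, C1-O5. 26% of the way along the stretch of the path in which the bonds change, the electronic energy at B3LYP-D3(BJ)/def2-SVP in the gas phase lies 9.2 kcal/mol above the minimum at the reactant end of the path; C1-O5 measures 2.19 Å (bond order 0.24). Where does the transition state lie? The transition state comes at 49% of the stretch of the path in which the bonds change. How high does the path climb? In the calculation the step has a barrier of 10.3 kcal/mol above the minimum at the reactant end of the path, in electronic energy at B3LYP-D3(BJ)/def2-SVP in the gas phase, and beside it stands a barrier of 8.8 kcal/mol above the minimum at the reactant end of the path, in electronic energy at ωB97M-V/def2-TZVP//B3LYP-D3(BJ)/def2-SVP in the gas phase. How far has the bond change come at that saddle point? Judged by how far the bond change has come at the transition state, 38% (under 40% early, over 60% late), the transition state is early; the per cent of the stretch says where it lies on the way, which is another measure. Where along the stretch is the new bond between C1 and O5 half changed? C1-O5 is half changed at 59% of the stretch of the path in which the bonds change. The path runs in one stage. Along the remaining path, C1 and O5 are still the atoms to look at. 98% of the way along the stretch of the path in which the bonds change, the electronic energy at B3LYP-D3(BJ)/def2-SVP in the gas phase lies 1.7 kcal/mol above the minimum at the reactant end of the path; C1-O5 measures 1.50 Å (bond order 0.85). The point at 98% of that stretch is not the path's end: its energy stands 2.0 kcal/mol above the minimum at the product end of the path. The calculation gives a reaction energy of -0.3 kcal/mol between the minima at the two ends of the path, in electronic energy at B3LYP-D3(BJ)/def2-SVP in the gas phase.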